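Exam question: describe how the step `C[C:5](=O)[C@H:3](N)[C:6](O)=[CH2:1]>>C[C:5](=O)[CH2:1]/[C:6](O)=[CH:3]/N` runs from its reactant end to its product end, and state its barrier.

The answer starts at the reactant end of the path, where every bond is as drawn in `C[C:5](=O)[C@H:3](N)[C:6](O)=[CH2:1]`. C3 carries one hydrogen and the amino group, and it is bonded to two further carbons. One is C5, the carbonyl carbon of the acetyl group. The other is C6, which bears the hydroxyl group and is double-bonded to the methylene carbon C1. C3 is a stereocentre as drawn.

The other side of the step is `C[C:5](=O)[CH2:1]/[C:6](O)=[CH:3]/N`. There C5 is bonded to C1, the methylene carbon now lies between C5 and C6, and C3 is double-bonded to C6. C3 is a stereocentre in the reactant only. The acetyl group has moved from C3 to C1, and the methyl group and the carbonyl oxygen stay on C5. The hydroxyl group stays on C6 and the amino group on C3. Each hydrogen stays where it is drawn: C1 has two on both sides, and C3 has one.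

Four bonds are therefore involved. C5-C1 forms and C3-C5 breaks, while C3-C6 rises to a double bond and C6-C1 drops to a single bond. These four bonds run round C5, C1, C6 and C3, and at the transition state the reacting atoms form a ring of four atoms.

Following the energy along this path calls for a convention: the level is B3LYP-D3(BJ)/def2-SVP in the gas phase and the energies are given in electronic energy, unless something else is named; a barrier is counted from the minimum at the reactant end of the path. Likewise, by bond order is meant the Wiberg bond order in the IAO basis, by charge the IAO charge.

Take C5 and C1, the atoms of the new bond, and C3 and C5, the atoms of the bond that breaks: 4% into the stretch of the path in which the bonds change, the electronic energy at B3LYP-D3(BJ)/def2-SVP in the gas phase stands at 18.6 kcal/mol above the minimum at the reactant end of the path; C5-C1 is 2.48 Å long (bond order 0.07), C3-C5 is 1.62 Å long (0.86).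

Where does the transition state lie? The transition state comes at 52% of the stretch of the path in which the bonds change, and judged by how far the bond changes have come, the transition state is central. The path has a single stage.

How high is the transition state? The climb comes out as a barrier of 54.3 kcal/mol in electronic energy above the minimum at the reactant end of the path at B3LYP-D3(BJ)/def2-SVP in the gas phase. Beside it stands a barrier of 59.2 kcal/mol in electronic energy above the minimum at the reactant end of the path at ωB97M-V/def2-TZVP//B3LYP-D3(BJ)/def2-SVP in the gas phase.

Beyond the transition state, look again at C5-C1 and C3-C5: 75% into the stretch of the path in which the bonds change, the electronic energy at B3LYP-D3(BJ)/def2-SVP in the gas phase stands at 38.0 kcal/mol above the minimum at the reactant end of the path; C5-C1 is 1.82 Å long (bond order 0.76), C3-C5 is 2.18 Å long (0.18).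

The point at 75% of that stretch is not the path's end: its energy stands 41.3 kcal/mol above the minimum at the product end of the path. The calculation gives a reaction energy of -3.3 kcal/mol in electronic energy between the minima at the two ends of the path at B3LYP-D3(BJ)/def2-SVP in the gas phase.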